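What could the forecaster see, and what could it not? It had the drawn reaction, `[CH:3]#[N+:1][NH-:2].CC(=O)c1ccc([C:4]#[CH:9])cc1>>CC(=O)c1ccc(-[c:4]2[nH:2][n:1][cH:3][cH:9]2)cc1`, with the bonds that change marked on it. The energies, lengths and charges of the calculation were hidden from it.

As drawn, from left to right, this step is a 1,3-dipolar cycloaddition of a nitrile imine to an alkyne.

Partner A is `[CH:3]#[N+:1][NH-:2]`, which bears N1, N2 and C3, and partner B is `[CH:9]#[C:4]c1ccc(C(C)=O)cc1`, which bears C4 and C9. In the drawing of partner A, C3 is triply bonded to N1, N1 bears the formal positive charge and N2 bears the formal negative charge. In partner B, C9 is the terminal carbon of the triple bond, and C4 carries the benzene ring, which has an acetyl group at the para position. The drawn product has a five-membered ring made of N1, N2, C3, C4 and C9. Two bonds form on the way there: C3-C9 and N2-C4.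

What can a drawing like this support about the path? The forecaster reasoned that C3 would be the more nucleophilic end of partner A. It expected C9 to be the more electrophilic end of partner B. The forecaster reasoned that the acetyl group should polarize the triple bond toward C9. The forecaster concluded that C3-C9 should be more advanced than N2-C4 at the transition state. The forecaster judged that partner A would be highly reactive and that the step would be strongly exergonic. The forecaster reasoned that the cost of bringing two molecules together should dominate the free-energy barrier. The forecaster concluded that the transition state should sit early, with both new bonds still long.

What has to be known first is the height of the barrier. Unless the sentence names something else, read every energy as free energy (low modes after Grimme, 1 atm) at ωB97M-V/def2-TZVP on geometries from B3LYP-D3(BJ)/def2-SVP in the gas phase and every barrier as measured from the separated molecules. On the electronic surface, the calculation finds a 4.9 kcal/mol barrier in electronic energy above the separated molecules at B3LYP-D3(BJ)/def2-SVP in the gas phase. What goes into that electronic figure? Deforming each partner to its shape at the transition state has a price, and the electronic distortion energy of partner A at B3LYP-D3(BJ)/def2-SVP in the gas phase, 9.0 kcal/mol, is larger than that of partner B, 5.3 kcal/mol. Against that stands an electronic interaction energy of -9.5 kcal/mol between the two distorted partners at the transition state at B3LYP-D3(BJ)/def2-SVP in the gas phase.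

What does a surrounding medium do to the electronic figure? At B3LYP-D3(BJ)/def2-SVP, in electronic energy, the SMD (solvation model based on density) continuum model of acetonitrile in place of the gas phase raises the barrier, counted from the separated molecules, by 1.1 kcal/mol. For the other medium, at B3LYP-D3(BJ)/def2-SVP, in electronic energy, the SMD (solvation model based on density) continuum model of toluene in place of the gas phase moves the barrier, counted from the separated molecules, by 0.3 kcal/mol: the two values count as about the same.

Now for the quantity the forecast aimed at, and how firmly does it stand from one method to the next? Level after level on the same structures (the saddle point and the minima on both sides, from B3LYP-D3(BJ)/def2-SVP), the barrier in free energy (low modes after Grimme, 1 atm) above the separated molecules in the gas phase reads 17.3 kcal/mol at B3LYP-D3(BJ)/def2-SVP, 19.5 kcal/mol at B3LYP-D3(BJ)/def2-TZVP, 20.2 kcal/mol at ωB97X-D/def2-SVP, 22.4 kcal/mol at ωB97X-D/def2-TZVP and 20.8 kcal/mol at ωB97M-V/def2-TZVP. The blind forecast of 19.0 kcal/mol for the barrier in free energy (low modes after Grimme, 1 atm) above the separated molecules at ωB97M-V/def2-TZVP//B3LYP-D3(BJ)/def2-SVP in the gas phase turned out 1.8 kcal/mol too low, which counts as a hit.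

What is the balance of the whole step? The two sides are separated by a reaction energy that comes to -91.5 kcal/mol in free energy (low modes after Grimme, 1 atm) between the separate, relaxed molecules of the two sides at ωB97M-V/def2-TZVP//B3LYP-D3(BJ)/def2-SVP in the gas phase.

What does the structure at the top of the barrier look like? Take the carbon-carbon contact. The finished ring has C3-C9 at 1.41 Å at the product end of the path, while the transition state has C3-C9 at 2.28 Å at the transition state. The forecast of 2.25 Å for C3-C9 turned out 0.03 Å too short, which counts as a hit.

The carbon-nitrogen contact needs the same two numbers. In the product one finds N2-C4 at 1.37 Å at the product end of the path, and the transition state shows N2-C4 at 2.54 Å at the transition state. The forecast of 2.55 Å for N2-C4 turned out 0.01 Å too long, which counts as a hit.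

Distances leave one thing still to be known, and that is the bonding itself. The bond orders are of Wiberg's kind, in the IAO basis and the charges are IAO charges, at B3LYP-D3(BJ)/def2-SVP. The two new bonds show C3-C9 with a bond order of 0.25 at the transition state and N2-C4 with a bond order of 0.15. Within the partners, the calculation has N1-N2 with a bond order of 1.52, C3-N1 with a bond order of 2.13 and C9-C4 with a bond order of 2.58.

Has charge moved between the two molecules? Partner A has given up 0.07 e of charge at the transition state, and partner B has taken up 0.07 e of charge at the transition state.

One question remains: where on the path does this structure stand? Measured against the whole change from end to end, C3-C9 stands at 18% of its change in bond order at the transition state, and N2-C4 stands at 12% of its change in bond order. The two forming bonds have made 15% of their change in bond order on average. The blind forecast that the transition state would be early holds: the transition state is early.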